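`COc1cccc([C:8]2=[CH:4][C:6](=O)[C@H:3]2OC)c1>>COc1cccc(/[C:8]([CH:4]=[C:6]=O)=[CH:3]/OC)c1`

`CO[C@@H:3]1[C:6](=O)[CH:4]=[C:8]1O[Si](C)(C)C>>CO/[CH:3]=[C:8](/O[Si](C)(C)C)[CH:4]=[C:6]=O`

One class holds both reactions shown: taken from left to right as drawn, either one is an electrocyclic ring opening of a cyclobutenone to a vinylketene.

One change separates the two: the group on C8, a 3-methoxyphenyl ring in the 3-methoxyphenyl member and a trimethylsiloxy group in the trimethylsiloxy member. Left-hand side, in both members: a four-membered ring, running C3, C6, C4, C8 and back to C3. That's the cyclobutenone. C6 is the carbonyl carbon, C4-C8 is the ring double bond, and C3 carries a methoxy group and one hydrogen. Right-hand side, in both members: an open chain, the vinylketene, running C3, C8, C4, C6, with the carbonyl oxygen at the end on C6.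

The bond changes are the same in both members. C6-C3 breaks, and the ring is gone. C8-C3 rises to a double bond. C4-C8 drops to a single bond. C6-C4 rises to a double bond, giving the ketene unit of C4, C6 and the oxygen.

Now the group's position, same on both sides. It's bonded directly to C8, an atom whose bonds change, and C8 is next to C3, one end of the broken bond. In the 3-methoxyphenyl member a ring carbon is attached to C8, and the methoxy group stands meta to that carbon, further off. In the trimethylsiloxy member an oxygen is attached to C8, and the silicon stands on that oxygen, further off.

Neither kind of energy has structures of its own: structures and harmonic frequencies are those of B3LYP-D3(BJ)/def2-SVP; what is compared throughout is the reaction energy at B3LYP-D3(BJ)/def2-SVP in the gas phase; either member's reaction energy is a difference between the reactant and the product, each at its lowest located minimum: right-hand side less left-hand side; lower means further towards the negative; at 1.0 kcal/mol or less apart, two reaction energies are too close to call; zero-point correction means adding, for each molecule, the energy that its harmonic vibrations keep at absolute zero. In electronic energy the reaction energy of the 3-methoxyphenyl member is -2.9 kcal/mol and that of the trimethylsiloxy member 3.7 kcal/mol; the 3-methoxyphenyl member's reaction energy is the lower of the two, by 6.6 kcal/mol. In the zero-point-corrected energy the 3-methoxyphenyl member shows a reaction energy of -4.1 kcal/mol, the trimethylsiloxy member one of 2.2 kcal/mol; the difference comes to 6.3 kcal/mol, and the lower value belongs to the 3-methoxyphenyl member. Subtracting the 3-methoxyphenyl member's reaction energy from the trimethylsiloxy member's gives the energy of a formal exchange: the trimethylsiloxy member's reaction forwards, the 3-methoxyphenyl member's backwards. The step from electronic energy to the zero-point-corrected energy changes the reaction energy of the 3-methoxyphenyl member by -1.2 kcal/mol and that of the trimethylsiloxy member by -1.5 kcal/mol; that takes the difference from +6.6 kcal/mol to +6.3 kcal/mol: a change of 0.3 kcal/mol. Within the class (275 counted pairs from 256 reactions), a reaction energy shifts by 1.1 kcal/mol in the median, a difference by 0.2 kcal/mol (sizes only); eight in ten differences change by 0.4 kcal/mol at most; a lower member can be named in electronic energy in 198 pairs: in the zero-point-corrected energy the same member is lower in 193, the other in none, and the call is too close in 5; this pair is part of that count. Looking ahead to the next pair of this class, the difference in electronic energy serves as the estimate in the zero-point-corrected energy, to within 0.4 kcal/mol eight times out of ten; the ranking is kept in 193 of 198 ranked pairs; single reaction energies are shifted at least twice as much, 1.1 kcal/mol against 0.2 kcal/mol in the median; whether the harmonic treatment is right in itself, these counts do not say. In this pair the difference changes by 0.3 kcal/mol, within the rule's 0.4 kcal/mol; in electronic energy as in the zero-point-corrected energy, the lower reaction energy belongs to the 3-methoxyphenyl member.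

How often such an estimate holds was counted on some computed cases of the class; for further cases it may hold less often.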